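Which bonds change in this step, and what does each reacting atom bear at the end?

Start with the reaction as drawn, `O=[C:2]1[C@H:10]2[CH:9]=[C:6](c3ccccc3)[C@@H:3]([O:5]1)[C:11](CO)=[CH:7]2>>O=[C:2]=[O:5].OC[c:11]1[cH:3][c:6](-c2ccccc2)[cH:9][cH:10][cH:7]1`, and with what sits on its reacting atoms: a phenyl group on C6, a hydroxymethyl group on C11, and one hydrogen each on C3, C7, C9 and C10. The step drawn here, read from left to right, is a retro-Diels-Alder loss of carbon dioxide from the bicyclic adduct of a 2-pyrone and an alkyne.

The reactant, `O=[C:2]1[O:5][C@H:3]2[C:11](CO)=[CH:7][C@@H:10]1[CH:9]=[C:6]2c1ccccc1`, has two bridgeheads, C3 and C10, and three bridges of two atoms join them. One is the lactone bridge: C2 carries the carbonyl oxygen and is bonded to C10, and O5 links C2 to C3. Another runs from C10 through C9 and C6 to C3, with the double bond C9-C6 and the phenyl group on C6. The remaining bridge runs from C10 through C7 and C11 to C3, with the double bond C7-C11 and the hydroxymethyl group on C11. Each pair of bridges closes a six-membered ring.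

Now the changes. Two bonds break and none forms. C10-C2 breaks at one bridgehead and C3-O5 breaks at the other, which frees the whole lactone bridge. O5-C2, a single bond in the reactant, rises to a double bond, and C2 now bears two doubly bonded oxygens in carbon dioxide, `O=C=O`. The six carbons C3, C6, C9, C10, C7 and C11 stay joined in their ring, which becomes the benzene ring of `OC[c:11]1[cH:7][cH:10][cH:9][c:6](-c2ccccc2)[cH:3]1`. C10-C9, C10-C7, C6-C3 and C3-C11 gain double-bond character, and C9-C6 and C7-C11, double as drawn in the reactant, give up double-bond character to become ring bonds of the same kind. In that ring C3 and C10 each bear one hydrogen, and C3 stands between C6 with the phenyl group and C11 with the hydroxymethyl group.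

Counted from the reactant at its lowest located minimum; in this class one molecule passes through the saddle point; all at B3LYP-D3(BJ)/def2-SVP, geometries and harmonic frequencies too, as an ideal gas at 298.15 K and 1 atm. Added here are the changes in zero-point energy and thermal enthalpy and the entropy term, which is minus the temperature times the change in entropy. The barrier goes from 15.9 kcal/mol in electronic energy to 13.9 kcal/mol in free energy: by -2.0 kcal/mol. One molecule keeps its translation and nearly all its rotation: the entropy term alone comes to -0.3 kcal/mol. In the 163 reactions counted for this class the median correction is -1.9 kcal/mol, four in five from -2.2 kcal/mol to -1.5 kcal/mol; here it lies inside that range. Among these reactions a correction of -1.9 kcal/mol brought the electronic barrier to the one in free energy, within a margin of 0.4 kcal/mol, in at least four cases in five. Here: 14.0 kcal/mol with the median correction, 13.9 kcal/mol by the calculation: 0.1 kcal/mol apart, inside the margin.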